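`N#CC[C:6]#[N+:5][S-:8].N#CC[N:9]=[CH2:1]`

What happens to the barrier of this ring closure when the group on C6 changes, and what changes along with it?

Let us start with the bonds, taking the cyanomethyl member as the drawn example: `N#CC[C:6]#[N+:5][S-:8].N#CC[N:9]=[CH2:1]>>N#CC[C:6]1=[N:5][S:8][CH2:1][N:9]1CC#N`. Two bonds have to be made, C6-N9 and S8-C1, and none has to break outright. C6-N9 forms between the carbon of the first molecule and the nitrogen of the second. S8-C1 forms between the sulfur at the end of the first molecule and the methylene end of the second. Two further bonds change their order. N9-C1 drops to a single bond: it is drawn double in `C=NCC#N` and single in the product. C6-N5 is drawn triple in `N#CC[C:6]#[N+:5][S-:8]` and double in the product. In that first molecule N5 carries a formal positive charge and S8 a formal negative one, and both formal charges are gone from the product as drawn.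

Now walk around the product. You pass C6, N5, S8, C1 and N9, then you are back at C6. C6 meets N9 and S8 meets C1, so a ring closes. The product, `N#CCC1=NSCN1CC#N`, holds a five-membered ring. The nitrogen and the sulfur of the first molecule are bonded from the start and stay bonded.

What differs from member to member? All four share the second molecule, with its cyanomethyl group on N9. The change sits in the first molecule, in one place: the group on C6. That group stands directly on an atom of a forming bond, and C6 and N5 lie between it and S8. The cyanomethyl member starts from the molecule drawn above, the methyl member from `CC#[N+][S-]`, the hydrogen member from `C#[N+][S-]`, and the difluoromethyl member from `FC(F)C#[N+][S-]`.

Sorting them by what is drawn helps. Three members put a carbon on C6, and the hydrogen member puts a hydrogen there. Among those three, the methyl member has three hydrogens on that carbon, the cyanomethyl member has a cyano group on it, and the difluoromethyl member has two fluorine atoms on it. The varied group stays on C6 in every product, as in `N#CC[N:9]1[CH2:1][S:8][N:5]=[C:6]1C(F)F`, where N5 and N9 are the ring neighbours of that carbon. In the cyanomethyl member the same group stands on both C6 and N9, and in the other three the two groups differ.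

That leaves two open questions. How high is the barrier for each member? And which other quantity moves from member to member along with it?

Before any energy, the convention: energies are given in electronic energy at ωB97M-V/def2-TZVP//B3LYP-D3(BJ)/def2-SVP in the gas phase, unless something else is named, and a barrier is counted from the separated molecules. How high, then, is each barrier? In rising order of the barrier in electronic energy above the separated molecules at ωB97M-V/def2-TZVP//B3LYP-D3(BJ)/def2-SVP in the gas phase: the cyanomethyl member, -1.5 kcal/mol; the methyl member, 0.7 kcal/mol; the hydrogen member, 2.3 kcal/mol, and the difluoromethyl member, 2.7 kcal/mol, about the same.

Take the reaction energy as the first candidate. In rising order of the reaction energy in electronic energy between the separate, relaxed molecules of the two sides at ωB97M-V/def2-TZVP//B3LYP-D3(BJ)/def2-SVP in the gas phase: the cyanomethyl member, -55.8 kcal/mol, and the difluoromethyl member, -55.4 kcal/mol, about the same; the hydrogen member, -51.0 kcal/mol; the methyl member, -48.8 kcal/mol. Does the reaction energy go along with the barrier here? Among the four members, in two of the four pairs that differ in both, the lower barrier in electronic energy above the separated molecules at ωB97M-V/def2-TZVP//B3LYP-D3(BJ)/def2-SVP in the gas phase goes with the lower reaction energy between the separate, relaxed molecules of the two sides, in the other two with the higher: the two do not go one way together; in one further pair the barrier differs though the reaction energy does not.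

Now turn to the two new bonds themselves. Two terms need fixing for this: by bond order is meant the Wiberg bond order in the IAO basis, by charge the IAO charge, at B3LYP-D3(BJ)/def2-SVP. How far has the reaction come at the saddle point? The transition state is early in all four members. And how long is the forming bond at C6 in each member? In rising order of the length of C6-N9 at the transition state: the difluoromethyl member, 2.05 Å; the methyl member, 2.09 Å, and the cyanomethyl member, 2.10 Å, and the hydrogen member, 2.11 Å, about the same.

Which of the two new bonds has come further in each member? C6-N9 and S8-C1 are about equally far along at the transition state of the hydrogen member, and C6-N9 and S8-C1 are about equally far along at the transition state of the cyanomethyl member. At the transition state of the methyl member, S8-C1 and C6-N9 are about equally far along. The difluoromethyl member has its own pair of values: C6-N9 has made 28% of its change in bond order at the transition state of the difluoromethyl member, and S8-C1 has made 22% of its change in bond order.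

One quantity remains, and it sits on the atom that bears the varied group. What charge does C6 carry at the transition state? The calculation finds 0.19 e on C6 at the transition state of the methyl member and 0.17 e on C6 at the transition state of the cyanomethyl member. Beside these stand 0.10 e on C6 at the transition state of the difluoromethyl member and 0.01 e on C6 at the transition state of the hydrogen member. Does the charge on C6 go along with the barrier here?

Among the four members, in every pair that differs in both, the lower barrier in electronic energy above the separated molecules at ωB97M-V/def2-TZVP//B3LYP-D3(BJ)/def2-SVP in the gas phase goes with the more positive charge on C6 at the transition state; in one further pair the barrier differs though that charge does not.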